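`Clc1ccccc1[C:9]#[N+:3][O-:2].CO[C:1]#[C:8]C`

C9, the carbon end of the nitrile oxide, carries a chlorophenyl group, with the chlorine on the ring carbon next to the point of attachment. O2 stands at the far end of that unit, bonded to N3. In the partner, C1 of the triple bond carries a methoxy group and C8 carries a methyl group. The step as drawn is `Clc1ccccc1[C:9]#[N+:3][O-:2].CO[C:1]#[C:8]C>>CO[c:1]1[c:9](-c2ccccc2Cl)[n:3][o:2][c:8]1C`. The step drawn here, read from left to right, is a 1,3-dipolar cycloaddition of a nitrile oxide to an alkyne. Two bonds form, C9-C1 and O2-C8. In the product, C1, C9, N3, O2 and C8 make up a five-membered ring.

From these structures the forecaster reasoned that the aryl group on C9 should stabilise the dipole a little. It expected the ortho chlorine to raise the barrier slightly as C9 approaches C1. The forecaster thought that the electron-rich alkyne would narrow the frontier gap and lower the barrier. The forecaster judged the barrier from the balance of these effects. The forecaster expected a strongly negative reaction energy, since two pi bonds should be traded for two sigma bonds and an isoxazole ring should form.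

How high is the climb? Unless something else is named, barriers are counted from the separated molecules and given in electronic energy, in the gas phase, at ωB97M-V/def2-TZVP//B3LYP-D3(BJ)/def2-SVP. For the saddle point of this step the calculation gives a barrier of 16.2 kcal/mol at ωB97M-V/def2-TZVP//B3LYP-D3(BJ)/def2-SVP in the gas phase, in electronic energy, above the separated molecules. The blind forecast of 12.0 kcal/mol for the barrier in electronic energy above the separated molecules at ωB97M-V/def2-TZVP//B3LYP-D3(BJ)/def2-SVP in the gas phase proved 4.2 kcal/mol too low.

From where else can that climb be counted? The same saddle point also carries a barrier of 21.2 kcal/mol at ωB97M-V/def2-TZVP//B3LYP-D3(BJ)/def2-SVP in the gas phase, in electronic energy, above the complex of the two partners. Both zeros belong to one path, and the gap between them can also be stated directly. Counted from the complex of the two partners the barrier in electronic energy at B3LYP-D3(BJ)/def2-SVP in the gas phase is 7.2 kcal/mol higher than counted from the separated molecules. The depth of the complex is no sharp number here: in a double-zeta basis close partners borrow each other's basis functions, and that lowers both the complex and the transition state by a few kcal/mol against the separated molecules.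

The second thing that can be varied is the method applied to the structures once they are fixed. Keeping the structures of the saddle point and of the minima on both sides as B3LYP-D3(BJ)/def2-SVP gave them, the barrier in electronic energy above the separated molecules in the gas phase is 12.0 kcal/mol at B3LYP-D3(BJ)/def2-SVP, 17.0 kcal/mol at B3LYP/6-31G(d), 15.5 kcal/mol at M06-2X/6-31G(d), 12.7 kcal/mol at PBE0-D3(BJ)/def2-SVP and 16.2 kcal/mol at ωB97M-V/def2-TZVP. Each alternative can also be set against the level that supplied those structures. Here, going from B3LYP-D3(BJ)/def2-SVP to B3LYP/6-31G(d)//B3LYP-D3(BJ)/def2-SVP, in electronic energy in the gas phase, raises the barrier, counted from the separated molecules, by 5.0 kcal/mol. In the same way, going from B3LYP-D3(BJ)/def2-SVP to M06-2X/6-31G(d)//B3LYP-D3(BJ)/def2-SVP, in electronic energy in the gas phase, raises the barrier, counted from the separated molecules, by 3.5 kcal/mol. Finally, going from B3LYP-D3(BJ)/def2-SVP to PBE0-D3(BJ)/def2-SVP//B3LYP-D3(BJ)/def2-SVP, in electronic energy in the gas phase, moves the barrier, counted from the separated molecules, by 0.7 kcal/mol: the two values count as about the same.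

Where does the step lead? The calculation records a reaction energy of -79.0 kcal/mol at ωB97M-V/def2-TZVP//B3LYP-D3(BJ)/def2-SVP in the gas phase, in electronic energy, between the minima at the two ends of the path. The path also carries a reaction energy of -71.9 kcal/mol at B3LYP-D3(BJ)/def2-SVP in the gas phase, in electronic energy, between the minima at the two ends of the path. The two sides show a reaction energy of -87.5 kcal/mol at ωB97M-V/def2-TZVP//B3LYP-D3(BJ)/def2-SVP in the gas phase, in electronic energy, between the separate, relaxed molecules of the two sides. The blind forecast of -66.0 kcal/mol for the reaction energy in electronic energy between the separate, relaxed molecules of the two sides at ωB97M-V/def2-TZVP//B3LYP-D3(BJ)/def2-SVP in the gas phase proved 21.5 kcal/mol too high.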